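Look at the two open chains on the board, `C[C:1](=[CH:7]\N)/[C:2](C)=[N:5]/N` and `C/[CH:7]=[C:1](C)/[C:2](C)=[N:5]/N`. What do you see at the reacting atoms? Both chains run N5, C2, C1, C7. In both, N5 carries an amino group of its own, and C2 and C1 each carry a methyl group. The difference lies at C7: it bears a hydrogen and an amino group in the amino member, a hydrogen and a methyl group in the methyl member.

What happens in the step? Take the amino member's reaction, `C[C:2](=[N:5]\N)/[C:1](C)=[CH:7]/N>>C[C:2]1=[C:1](C)[C@H:7](N)[N:5]1N`. C7-N5 forms and closes a four-membered ring of N5, C2, C1 and C7. C1-C7 drops to a single bond, C2-C1 rises to a double bond, and C2-N5 drops to a single bond. The methyl member does the same. So the one change sits directly on an atom that gains a bond.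

What would a forecaster make of this from the structures? The forecaster reasoned that the methyl group would be mostly a spectator. It thought the amino group would be a strong lone-pair donor on the very carbon that forms the new bond. The forecaster expected that lone pair to mix with the developing bond in a stabilizing way. It expected the loss of conjugation between the amino group and the chain to offset this in part. The forecaster concluded that the amino member would have the lower barrier, and it guessed a figure for the gap.

Before any energy, the ground rules: energies are given in electronic energy at ωB97M-V/def2-TZVP//B3LYP-D3(BJ)/def2-SVP in the gas phase, unless something else is named, and a barrier is counted from the minimum at the reactant end of the path. The direction first: the blind forecast that the amino member would have the lower barrier holds: the barrier in electronic energy above the minimum at the reactant end of the path at ωB97M-V/def2-TZVP//B3LYP-D3(BJ)/def2-SVP in the gas phase for the methyl member, 38.3 kcal/mol, is higher than that for the amino member, 31.0 kcal/mol. The blind forecast of 3.0 kcal/mol for the gap by which the amino member would lie below the other, both barriers taken in electronic energy above the minimum at the reactant end of the path at ωB97M-V/def2-TZVP//B3LYP-D3(BJ)/def2-SVP in the gas phase, came out 4.3 kcal/mol too small. As the calculation has it, the barrier in electronic energy above the minimum at the reactant end of the path at ωB97M-V/def2-TZVP//B3LYP-D3(BJ)/def2-SVP in the gas phase of the amino member lies 7.3 kcal/mol below that of the methyl member.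

Now look at each transition state. For what comes next, bond orders are Wiberg bond orders in the IAO basis and charges are IAO charges, at B3LYP-D3(BJ)/def2-SVP. Where on the path does each saddle point stand? The transition state is central in both members.

The group sits on C7. The bond to ask about next is the new one, C7-N5. How long is it at the saddle point? C7-N5 at the transition state of the methyl member, 2.03 Å, is longer than that bond at the transition state of the amino member, 1.99 Å. Then take the two atoms it joins. What charge does C7 carry there? The charge on C7 at the transition state of the methyl member, -0.04 e, is more negative than that at the transition state of the amino member, 0.06 e. And the atom at the other end, N5? The charge on N5 at the transition state of the amino member, -0.25 e, is more negative than that at the transition state of the methyl member, -0.18 e.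

Where does the step end? The reaction energy in electronic energy between the minima at the two ends of the path at ωB97M-V/def2-TZVP//B3LYP-D3(BJ)/def2-SVP in the gas phase for the amino member, 15.8 kcal/mol, is higher than that for the methyl member, 14.3 kcal/mol.

Here is a second pair of barriers for you to set beside the first. The methyl member has a 36.8 kcal/mol barrier in electronic energy above the minimum at the reactant end of the path at B3LYP-D3(BJ)/def2-SVP in the gas phase for the methyl member. The amino member has a 30.5 kcal/mol barrier in electronic energy above the minimum at the reactant end of the path at B3LYP-D3(BJ)/def2-SVP in the gas phase for the amino member.

Does the charge on N5 go along with the barrier in this pair?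

In this pair the lower barrier in electronic energy above the minimum at the reactant end of the path at ωB97M-V/def2-TZVP//B3LYP-D3(BJ)/def2-SVP in the gas phase goes with the more negative charge on N5 at the transition state.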